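In `C/[N:1]=[N+:4](\C)[N-:2]c1cc(F)cc(F)c1.Cl[C:8]#[CH:9]>>C[N:1]1[N:4](C)[N:2](c2cc(F)cc(F)c2)[CH:9]=[C:8]1Cl` the bonds that have to be made are N1-C8 and N2-C9, one from each end of a chain of three nitrogen atoms to one carbon of a triple bond, and no bond is drawn as breaking. One molecule is that chain. N4 stands in its middle, carries a methyl group and a formal positive charge, and is joined by a double bond to N1, which carries another methyl group. N2, at the other end of the chain, carries a formal negative charge and an aryl group: a phenyl ring with fluorine atoms on both positions meta to the carbon attached to N2. The other molecule is chloroethyne, whose two carbon atoms are joined by a triple bond; C8 carries the chlorine atom and C9 carries the hydrogen atom. As the two molecules join, N1-N4 drops to a single bond and C8-C9 is drawn as a double bond. The new ring has five atoms, three nitrogens in a row and two carbons, and it carries no formal charges. In it N1 bears its methyl group and C8, N2 bears its aryl group and C9, C8 bears chlorine, and C9 bears hydrogen.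

46 reactions that we have computed ourselves make up a card (a summary in numbers, counted over reactions of one class) of this reaction's class: each is, as drawn, a 1,3-dipolar cycloaddition of an azimine to an alkyne; without exception they pair an azimine that bears methyl groups on its middle nitrogen and one end nitrogen and a group on the other, with a terminal alkyne; for each the path counted is the one that bonds the substituted carbon of the alkyne to the methyl-bearing end nitrogen of the dipole; each holds 15 to 19 non-hydrogen atoms in all. The setting: electronic energy, ωB97M-V/def2-TZVP//B3LYP-D3(BJ)/def2-SVP, the gas phase; a barrier is measured from the separated molecules. The card's median barrier is 13.3 kcal/mol, and eight of ten of its barriers lie between 10.8 kcal/mol and 17.9 kcal/mol. Tried on its own members, each left out in turn, the median of the others misses the calculated barrier by 2.4 kcal/mol on the mean; 48% of these estimates lie within two kcal/mol. This reaction's own estimate, made without it, is 13.3 kcal/mol. For this reaction the calculation gives a barrier of 15.3 kcal/mol. This reaction's barrier falls inside the span of eight of ten of the card's barriers. The estimate came out 2.0 kcal/mol too low, a miss about as large as the card's mean error of 2.4 kcal/mol. At the saddle point, N1-C8 spans 2.08 Å to 2.27 Å over the card's middle eight tenths, is estimated at 2.14 Å and calculated at 2.10 Å; N2-C9 spans 2.05 Å to 2.25 Å over the card's middle eight tenths, is estimated at 2.16 Å and calculated at 2.23 Å. To within 0.03 Å the estimate makes the two forming bonds equally long, whereas the calculation has N2-C9 as the longer.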